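Question: which bonds have to be made and which change in `FC(F)(F)[C:9]#[N+:5][O-:3].O=[N+]([O-])/[CH:4]=[CH:2]/C1CC1>>O=[N+]([O-])[C@@H:4]1[C:9](C(F)(F)F)=[N:5][O:3][C@H:2]1C1CC1`, and how high is the barrier of this step?

The step drawn here, read from left to right, is a 1,3-dipolar cycloaddition of a nitrile oxide to an alkene.

The bonds to be made are C9-C4 and O3-C2, and neither is present in the reactants. The nitrile oxide `FC(F)(F)[C:9]#[N+:5][O-:3]` is a chain of C9, then N5, then O3. C9 carries the trifluoromethyl group and is joined to N5 by a triple bond. N5 bears a formal positive charge, and O3, singly bonded to N5, bears a formal negative charge. The alkene `O=[N+]([O-])/[CH:4]=[CH:2]/C1CC1` has its double bond between C4 and C2. C4 carries the nitro group and one hydrogen, C2 carries the cyclopropyl group and one hydrogen, and the two groups are drawn trans across the double bond.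

The new bonds join the two molecules end to end in one particular way: the carbon end of the nitrile oxide, C9, meets the nitro-bearing C4, and its oxygen end, O3, meets the cyclopropyl-bearing C2. C4-C2 drops to a single bond. C9-N5, a triple bond as drawn, stands as a double bond in the product `O=[N+]([O-])[C@@H:4]1[C:9](C(F)(F)F)=[N:5][O:3][C@H:2]1C1CC1`. This product has a new five-membered ring made of C4, C9, N5, O3 and C2, and the formal charges on N5 and O3 are gone. C9 now bears the trifluoromethyl group as a ring carbon, while C4 and C2 each keep their group and hydrogen and are now drawn as stereocentres.

On geometries from B3LYP-D3(BJ)/def2-SVP throughout: electronic energies in the gas phase, with barriers from the separated molecules.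

7.3 kcal/mol at B3LYP-D3(BJ)/def2-SVP, 12.4 kcal/mol at ωB97M-V/def2-TZVP: this step's barrier moves by +5.1 kcal/mol between the two.

The 1,453 steps of its class computed alike show +4.9 kcal/mol in the median for that change, eight of ten between +3.8 kcal/mol and +5.7 kcal/mol: this step lies inside that span.

In eight of ten or more of these steps the class's median, added to the barrier at B3LYP-D3(BJ)/def2-SVP, gave the barrier at ωB97M-V/def2-TZVP to within 1.1 kcal/mol: on a next step of the class computed alike allow for that much.

Tried on this step: 12.2 kcal/mol expected, 12.4 kcal/mol found at ωB97M-V/def2-TZVP: off by 0.2 kcal/mol, inside the allowance.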